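Question: for the fragmentation `[H]/N=[C:1]([C:6](C)=O)/[CH:3]=[CH:7]\[CH3:2]>>C[CH:6]=O.N=[C:1]=[CH:3][CH:7]=[CH2:2]`, state which bonds change, follow them along the computed path, and give the position and the height of the transition state.

Answer. Begin at the reactant end, with every bond still as drawn. The reactant is `[H]/N=[C:1]([C:6](C)=O)/[CH:3]=[CH:7]\[CH3:2]`. C1 is the imine carbon. It carries the acetyl carbon C6 on one side and the alkenyl chain on the other, running through C3 and C7 to the terminal methyl carbon C2, which holds H2. The products are `C[CH:6]=O`, in which the former H2 stands on C6, and `N=[C:1]=[CH:3][CH:7]=[CH2:2]`, in which C1, C3, C7 and C2 remain one chain.

Comparing the two sides gives the list of changes. C6-H2 forms. C2-H2 breaks. C6-C1 breaks. Within the chain, C2-C7 rises to a double bond, C3-C7 drops to a single bond, and C1-C3 rises to a double bond. The reacting atoms C6, C1, C3, C7, C2 and H2 form a ring of six atoms at the transition state.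

Three things are open. Do the changes come in one stage or in several? Where on the path does the transition state lie? How high is it?

Two conventions come in here: by bond order is meant the Wiberg bond order in the IAO basis, and barriers are counted from the minimum at the reactant end of the path; unless something else is named they are given in electronic energy, in the gas phase, at B3LYP-D3(BJ)/def2-SVP.

On the number of stages, along the path the bonds change in one stage.

Now to the start of that stretch, where the things to look at are the distance from H2 to the acetyl carbon and the two bonds that are to break. The calculation finds that 3% into the stretch of the path in which the bonds change, the electronic energy at B3LYP-D3(BJ)/def2-SVP in the gas phase stands at 14.5 kcal/mol above the minimum at the reactant end of the path; C6-H2 is 2.06 Å long (bond order 0.03), C2-H2 is 1.10 Å long (0.92), C6-C1 is 1.69 Å long (0.84).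

The next place to look is the top of the profile. Where is it? According to the computed path, the transition state lies at 56% of the stretch of the path in which the bonds change, and judged by how far the bond changes have come, the transition state is late.

What do the three bonds around H2 and C6 look like there? At the saddle point the hydrogen stands between its two carbons: 56% into the stretch of the path in which the bonds change, the electronic energy at B3LYP-D3(BJ)/def2-SVP in the gas phase stands at 58.6 kcal/mol above the minimum at the reactant end of the path; C6-H2 is 1.32 Å long (bond order 0.50), C2-H2 is 1.47 Å long (0.38), C6-C1 is 2.10 Å long (0.34).

How do the two bonds to hydrogen compare in progress at this geometry? The bond orders show that at the transition state, C2-H2 and C6-H2 are about equally far along. For the carbon-carbon bond set against the old bond to hydrogen, C6-C1 and C2-H2 are about equally far along at the transition state.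

There remains the height. The optimised path has a barrier of 58.6 kcal/mol in electronic energy above the minimum at the reactant end of the path at B3LYP-D3(BJ)/def2-SVP in the gas phase. A single-point energy on the same geometries yields a barrier of 65.9 kcal/mol in electronic energy above the minimum at the reactant end of the path at ωB97M-V/def2-TZVP//B3LYP-D3(BJ)/def2-SVP in the gas phase.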